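At the reactant end of the path, before any bond has started to change, there is one bicyclic molecule, and the whole step is written `COC(=O)[C:7]1=[CH:9][C@H:1]2[C@@](C)(SC)C[C@@H:4]1[O:6][C:5]2=O>>COC(=O)[C:7]1=[CH:4]C[C@](C)(SC)[CH:1]=[CH:9]1.O=[C:5]=[O:6]`. The step drawn here, read from left to right, is a retro-Diels-Alder loss of carbon dioxide from the bicyclic adduct of a 2-pyrone and an alkene.

I read the reactant as I read any bridged compound that lands on my desk: find the bridgeheads, then walk the bridges. The bridgeheads are C1 and C4, and each carries one hydrogen. Three bridges of two atoms run between them. The alkene bridge goes from C1 to C9, across the double bond to C7, and on to C4. C9 carries a hydrogen and C7 carries the methyl ester group. The saturated carbon bridge starts at C1 with a quaternary carbon bearing a methyl group and a methylthio group, and reaches C4 through a methylene group. The third bridge is a cyclic ester: C1 is bonded to the carbonyl carbon C5, C5 to the ring oxygen O6, and O6 to C4. The two carbon bridges and the bridgeheads make up a six-membered ring of carbon atoms.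

Now the bond changes, straight from the drawing. Two bonds break, C1-C5 and C4-O6, and these are the two bonds that tie the cyclic ester bridge to the bridgeheads. C5 leaves with O6 and its carbonyl oxygen as carbon dioxide, `O=[C:5]=[O:6]`, and O6-C5 rises to a double bond. In the six-membered ring, C1-C9 rises to a double bond, C7-C4 rises to a double bond, and C9-C7 drops to a single bond. The carbon ring comes out as the cyclohexadiene `COC(=O)[C:7]1=[CH:4]C[C@](C)(SC)[CH:1]=[CH:9]1`, whose two double bonds are joined through the single bond between C7 and C9.

Look once more at what sits on the reacting atoms. C1 keeps its hydrogen and has the quaternary carbon as its neighbour. The sulfur atom stands on that neighbour, one atom away from C1. C4 keeps its hydrogen and has the methylene group as its neighbour. C9 keeps its hydrogen. C7 keeps the methyl ester group, which in the product stands on an inner carbon of the diene.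

Energies are electronic, at B3LYP-D3(BJ)/def2-SVP in the gas phase, counted from the minimum at the reactant end of the path; how far a bond has come means the share made of its change in Wiberg bond order between the path's two ends. 29.5 kcal/mol up to the saddle point, -11.4 kcal/mol from end to end of the path. At the saddle point C1-C5 measures 1.80 Å (bond order 0.57) and C4-O6 measures 2.13 Å (bond order 0.30). At the saddle point the two breaking bonds have come 53% of their way on the mean; its class, 246 steps computed alike, has a median of 54%, with eight of ten from 53% to 55%: this step lies at the lower edge of that span, within a point of its end. Cut in two at their median reaction energy, -9.5 kcal/mol, these steps stand so: the more downhill half has its saddle points at a median of 54%, the other half at 54%: within a point of each other: in this class the two halves do not part; this step is of the more downhill half. Its class beside two others computed alike, in the order of their median reaction energies; each gives that median and the median of how far the bonds have come at the saddle points: 101 steps of the kind a gas-phase shift of a hydrogen from oxygen to silicon within the Lewis adduct of a silylene with a single water or alcohol molecule, the second half of the insertion into the O-H bond: -55.2 kcal/mol, 60%; this step's own class, 246 steps: -9.5 kcal/mol, 54%; 49 steps of the kind a 1,5-shift of a silyl group between the two oxygens of a silyl enol ether of a 1,3-dicarbonyl compound: +0.7 kcal/mol, 50%. Of every 100 steps of this step's class 0 have the bond in C1-C5's place further along at the saddle point, 100 the one in C4-O6's place, and in 0 the two are level or no call can be made; in this step C4-O6 is the further along. Within one point of the median of this step's class: there lie eight of ten or more of its steps, and so much a next step of the class has to allow for.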